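`[H]/[N:6]=[C:5](N)\[C:7](O)=[C:9](\C)O`

Which bonds have to be made, and which reduced, among C5, N6, C7 and C9 in `[H]/[N:6]=[C:5](N)\[C:7](O)=[C:9](\C)O>>C[C@:9]1(O)[C@@:5]2(N)[NH:6][C@:7]21O`? In this step a carbon-carbon bond forms, a carbon-nitrogen bond forms, a carbon-carbon double bond becomes a single bond and a carbon-nitrogen double bond becomes a single bond; the steps of its class, steps that start from one molecule, taken from a public data set and computed anew, all share this pattern of bonds between the same elements. Of a structure only the changing bonds, and which of them have an atom in common, decide on membership; 9 non-hydrogen atoms is the largest member's size.

What is the reactant? It is a single open-chain molecule with two double bonds. C5-N6 is the double bond of an amidine unit, C7-C9 the double bond of an enediol unit, and a single bond joins C5 to C7.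

What sits at the reacting atoms? N6 bears one hydrogen and C5 an amino group. C7 bears a hydroxyl group, and C9 bears a hydroxyl group and a methyl group. No atom carries a formal charge as drawn.

Which atoms pair up? C9-C5 forms, and C7-N6 forms. C7-C9 drops to a single bond, and C5-N6 drops to a single bond. At the saddle point the reacting atoms form a ring of four atoms.

What is new in the product? It holds two three-membered rings fused along a shared carbon-carbon bond, one ring of three carbons and one of two carbons and a nitrogen. C5, C7 and C9 are drawn as stereocentres, and N6 is a ring nitrogen with its hydrogen.

On geometries from B3LYP-D3(BJ)/def2-SVP throughout: electronic energies in the gas phase, with barriers from the minimum at the reactant end of the path.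

From M06-2X/def2-TZVP to ωB97M-V/def2-TZVP this step's barrier goes from 92.3 kcal/mol to 90.8 kcal/mol: by -1.5 kcal/mol. That move has a median of -1.3 kcal/mol in its class (91 steps computed alike) and runs from -2.8 kcal/mol to +0.5 kcal/mol in eight of ten: this step lies inside that span. A median move of -1.3 kcal/mol is less than the scatter around it: the allowance counts for more than the median; for a next step computed alike expect the barrier at ωB97M-V/def2-TZVP within 1.8 kcal/mol of its barrier at M06-2X/def2-TZVP plus the class's median: the sum lay that near in eight of ten or more of the steps counted. With nothing added this step's barriers at M06-2X/def2-TZVP and at ωB97M-V/def2-TZVP lie 1.5 kcal/mol apart; once the median is added the distance is 0.2 kcal/mol (the sum: 91.0 kcal/mol): within the allowance. This step is itself among the 91 steps counted.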